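Bonds to track, on `c1coc(C/[C:1](=[O+:5]/[O-:2])[CH2:6]c2ccco2)c1>>c1coc(C/[C:1]([O:5][OH:2])=[CH:6]\c2ccco2)c1`: H6-O2 has to form and H6-C6 has to break.

The step drawn here, read from left to right, is a 1,4-shift of a hydrogen from the syn alkyl group of a carbonyl oxide to its end oxygen.

In the reactant, the central carbon C1 carries a double bond to O5, and O5 carries O2. O5 bears the formal positive charge and O2 the formal negative charge, which leaves the molecule neutral overall. Besides O5, C1 bears two methylene carbons, and each of these bears a furan ring. The two arms are the same group as drawn, and the labels pick out one of them. That one is C6, which stands on the same side of the C1-O5 double bond as O2 and holds H6, a second hydrogen and its furan ring. Each furan ring has five members, one of them oxygen, and is joined to its methylene carbon through the ring carbon next to that oxygen. Counting along C6, C1, O5 and O2 gives four atoms, with H6 leaving one end of that chain for the other.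

The product is a vinyl hydroperoxide: O2 now bears the former H6, the formal charges are gone, C6-C1 rises to a double bond and C1-O5 drops to a single bond. C6 now bears one hydrogen and its furan ring, and the drawing puts that ring cis to the other furan-bearing methylene group across the new double bond.

The geometries come from B3LYP-D3(BJ)/def2-SVP; the barriers, electronic energies in the gas phase, count from the reactant at its lowest located minimum. From B3LYP-D3(BJ)/def2-SVP to ωB97M-V/def2-TZVP this step's barrier goes from 13.8 kcal/mol to 15.2 kcal/mol: by +1.4 kcal/mol. Its class, 52 steps computed alike, has a median of +0.1 kcal/mol for that change, with eight of ten from -0.9 kcal/mol to +0.8 kcal/mol: this step lies over the upper end of that span. A small median move, +0.1 kcal/mol: the allowance is what to mind; the barrier at ωB97M-V/def2-TZVP of a next step computed alike is estimated by its barrier at B3LYP-D3(BJ)/def2-SVP with the class's median added, give or take 1.0 kcal/mol: the sum lay that near in eight of ten or more of the steps counted. If nothing is added, this step's barrier at B3LYP-D3(BJ)/def2-SVP is 1.4 kcal/mol off the one at ωB97M-V/def2-TZVP; once the median is added the distance is 1.3 kcal/mol (the sum: 13.9 kcal/mol): outside the allowance. This step is itself among the 52 steps counted.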